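Notes on this one, groups at the reacting atoms first, read straight off the drawing: `[CH:2]#[N+:7][CH2-:8].CC(=O)N[C:5](C)=[CH2:4]>>CC(=O)N[C@@:5]1(C)[CH2:8][N:7]=[CH:2][CH2:4]1`. As drawn, from left to right, this step is a 1,3-dipolar cycloaddition of a nitrile ylide to an alkene.

The ylide, `[CH:2]#[N+:7][CH2-:8]`, is a chain of three heavy atoms and carries hydrogen alone as substituents. C2 is a terminal carbon with one hydrogen, N7 in the middle has the formal plus charge, and C8 is a methylene end with the formal minus charge. The alkene, `CC(=O)N[C:5](C)=[CH2:4]`, has two different ends. C4 is a bare methylene end with two hydrogens. C5 is the substituted end and bears two groups: a methyl group and an amide nitrogen, which keeps its own hydrogen and carries an acetyl group. The amide group and the methyl group sit right on the reacting carbon, and no bond inside either of them changes.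

Now pair up the ends. C2-C4 forms, joining the terminal carbon of the ylide to the methylene end of the alkene. C8-C5 forms, joining the methylene end of the ylide to the substituted end of the alkene. C4-C5 drops to a single bond, and C2-N7 drops from a triple to a double bond. That makes two new carbon-carbon bonds in the same step, and nothing breaks as drawn.

The product, `CC(=O)N[C@@:5]1(C)[CH2:8][N:7]=[CH:2][CH2:4]1`, has a new five-membered ring, running C5, C8, N7, C2, C4, with one carbon-nitrogen double bond at N7. C5 now bears the methyl group, the amide nitrogen and two ring carbons, and it is drawn as a stereocentre. C4 and C8 are ring methylenes.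

Counted from the separated molecules: electronic energies, gas phase, geometries from B3LYP-D3(BJ)/def2-SVP throughout. This step's barrier is 7.0 kcal/mol at B3LYP-D3(BJ)/def2-SVP and 8.5 kcal/mol at B3LYP-D3(BJ)/def2-TZVP: it moves by +1.5 kcal/mol. For that change the class's median is +1.8 kcal/mol over 102 steps computed alike; eight of ten lie between +1.4 kcal/mol and +2.2 kcal/mol; this step lies inside that span. In eight of ten or more of these steps the class's median, added to the barrier at B3LYP-D3(BJ)/def2-SVP, gave the barrier at B3LYP-D3(BJ)/def2-TZVP to within 0.4 kcal/mol: on a next step of the class computed alike allow for that much. On this step itself 7.0 kcal/mol with the median added gives 8.8 kcal/mol, 0.3 kcal/mol from the 8.5 kcal/mol at B3LYP-D3(BJ)/def2-TZVP: within that allowance.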